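Which bonds form and which are gone in the step `[N-:5]=[N+:1]=[O:6].CC(=O)[C:8]#[C:3][Si](C)(C)C>>CC(=O)[c:8]1[o:6][n:1][n:5][c:3]1[Si](C)(C)C`?

The step drawn here, read from left to right, is a 1,3-dipolar cycloaddition of nitrous oxide to an alkyne.

On the alkyne `CC(=O)[C:8]#[C:3][Si](C)(C)C`, the acetyl group sits on C8 and the trimethylsilyl group sits on C3, the two carbons of the triple bond. Nitrous oxide `[N-:5]=[N+:1]=[O:6]` is drawn as an open chain of three atoms, with N1 in the middle. The terminal N5 carries the negative formal charge, the central N1 carries the positive one, and O6 at the other terminus carries none. The product `CC(=O)[c:8]1[o:6][n:1][n:5][c:3]1[Si](C)(C)C` is a single molecule containing a ring of five atoms: O6, N1, N5, C3 and C8. Two bonds are new on the product side. O6-C8 forms between the oxygen terminus and the carbon bearing the acetyl group, and N5-C3 forms between the nitrogen terminus and the carbon bearing the silyl group. No bond is gone outright, and every atom of the two reactants stands in the product. O6-N1, drawn double in nitrous oxide, drops to a single bond. C8-C3, drawn triple in the alkyne, is a ring bond of the product, double in its Kekulé form. The product as drawn carries no formal charges on N5 or N1.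

For both reaction energies the reactant side's energy is taken off the product side's: a difference between the separate, relaxed molecules of the two sides; geometries, harmonic frequencies and energies are all computed at B3LYP-D3(BJ)/def2-SVP in the gas phase; in this class two molecules become one; each species counts as an ideal gas at 1 atm, 298.15 K. This step has an electronic reaction energy of -42.2 kcal/mol; in free energy it stands at -26.1 kcal/mol: a correction of +16.1 kcal/mol. Two molecules end as one, so free motion has turned into vibration: the entropy term alone comes to +14.4 kcal/mol; zero-point energy and thermal enthalpy make up the other +1.7 kcal/mol of the correction. Across all classes, over 22,021 computed steps in which two molecules become one (none larger than 28 non-hydrogen atoms), the middle one of the corrections is +18.1 kcal/mol; four in five stay between +16.1 kcal/mol and +19.7 kcal/mol; where no class is known, add 18.1 kcal/mol to the electronic reaction energy and keep a margin of 2.0 kcal/mol. The margin is too narrow for some kinds of joining, though, whose correction is only about 15 kcal/mol. Counting this class alone, 56 steps give a median correction of +15.6 kcal/mol, four in five between +14.5 kcal/mol and +16.6 kcal/mol; this step's own correction lies inside that range. For a further step of the class: add 15.6 kcal/mol to its electronic reaction energy to obtain the one in free energy; margin 1.1 kcal/mol, that range's farthest reach from its median; neither margin says how accurate a reaction energy is at this level: each measures the spread of the correction. On this step, by the count of molecules alone, -42.2 kcal/mol plus 18.1 kcal/mol gives -24.1 kcal/mol, 2.0 kcal/mol from the computed -26.1 kcal/mol: inside the count's margin of 2.0 kcal/mol. The class's rule yields -42.2 kcal/mol plus 15.6 kcal/mol, that is -26.6 kcal/mol, and leaves 0.5 kcal/mol to the computed -26.1 kcal/mol: inside the class's margin of 1.1 kcal/mol; the nearer estimate is the class's.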